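`O=[C:5]=[CH:2]Br.Fc1cc(F)cc([CH:9]=[O:3])c1`

Two new bonds have to be made in this step: C2-C9 and C5-O3. C2, the ketene carbon that carries the bromine, forms the new bond to C9, the carbonyl carbon of the aldehyde. O3, the aldehyde oxygen, forms the new bond to C5, the ketene carbon that carries the other oxygen. No bond breaks outright. C2-C5 drops to a single bond, and C9-O3 drops to a single bond. The ketene `O=[C:5]=[CH:2]Br` and the aldehyde `[O:3]=[CH:9]c1cc(F)cc(F)c1` end up as one molecule, `O=[C:5]1[O:3][C@@H:9](c2cc(F)cc(F)c2)[C@@H:2]1Br`, which holds a four-membered ring of C5, C2, C9 and O3. C5 keeps its exocyclic oxygen, C2 keeps its bromine, and C9 keeps the aryl ring with its two fluorine atoms.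

The saddle point of this step and the minima on both sides were optimised at B3LYP-D3(BJ)/def2-SVP in the gas phase. Every other level named here is a single point on those geometries. Three questions are open. How high is the barrier at the level of the geometry? How much energy separates the two sides of the step? And what do the other levels give for the same pair of quantities? Energies are given in electronic energy at B3LYP-D3(BJ)/def2-SVP in the gas phase, unless something else is named, and a barrier is counted from the separated molecules.

Passage through the saddle point costs a barrier of 11.6 kcal/mol in electronic energy above the separated molecules at B3LYP-D3(BJ)/def2-SVP in the gas phase. For the step as a whole, the calculation finds a reaction energy of -32.0 kcal/mol in electronic energy between the separate, relaxed molecules of the two sides at B3LYP-D3(BJ)/def2-SVP in the gas phase.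

The next level to take up keeps the basis set and omits the dispersion term. What does the barrier come to there? This single point yields a barrier of 16.1 kcal/mol in electronic energy above the separated molecules at B3LYP/def2-SVP//B3LYP-D3(BJ)/def2-SVP in the gas phase. For the whole step it yields a reaction energy of -26.4 kcal/mol in electronic energy between the separate, relaxed molecules of the two sides at B3LYP/def2-SVP//B3LYP-D3(BJ)/def2-SVP in the gas phase. The dispersion term can now be stated on its own: at B3LYP-D3(BJ)/def2-SVP, in electronic energy, the D3(BJ) dispersion term lowers the barrier, counted from the separated molecules, by 4.5 kcal/mol.

Then the basis set changes, while the functional and the dispersion term stay in place. Here the computed result is a barrier of 10.6 kcal/mol in electronic energy above the separated molecules at B3LYP-D3(BJ)/6-31G(d)//B3LYP-D3(BJ)/def2-SVP in the gas phase. The whole step comes to a reaction energy of -33.4 kcal/mol in electronic energy between the separate, relaxed molecules of the two sides at B3LYP-D3(BJ)/6-31G(d)//B3LYP-D3(BJ)/def2-SVP in the gas phase. Set against the level of the geometry, in electronic energy in the gas phase, the change from B3LYP-D3(BJ)/def2-SVP to B3LYP-D3(BJ)/6-31G(d)//B3LYP-D3(BJ)/def2-SVP moves the barrier, counted from the separated molecules, by 1.0 kcal/mol, which counts as about the same.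

The remaining level differs from the level of the geometry in functional and in basis set at once. What does this single point give? The saddle point now stands at a barrier of 18.5 kcal/mol in electronic energy above the separated molecules at M06-2X/def2-TZVP//B3LYP-D3(BJ)/def2-SVP in the gas phase. The step as a whole comes out as a reaction energy of -32.0 kcal/mol in electronic energy between the separate, relaxed molecules of the two sides at M06-2X/def2-TZVP//B3LYP-D3(BJ)/def2-SVP in the gas phase. Set against the level of the geometry once more, in electronic energy in the gas phase, the change from B3LYP-D3(BJ)/def2-SVP to M06-2X/def2-TZVP//B3LYP-D3(BJ)/def2-SVP raises the barrier, counted from the separated molecules, by 6.9 kcal/mol.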